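The drawing for this session: `Clc1cc(cc(c1-[n:1]1n[c:7]([S:5]C)[c:10](-[c:6]2[c:4]([F:12])ccc[cH:8]2)[c:11]1[NH2:3])Cl)C(F)(F)F` The neural network potential OrbMol v2 supplied the coordinates and energies. Start at the methyl group on S5, then step onto the five-membered pyrazole ring at C7. Two ring nitrogens follow, and N1 carries a phenyl ring with two chlorines and a trifluoromethyl group. From N1 the ring passes to C11 and on to C10, which is bonded to C6 of a second phenyl ring. That link, C10-C6, is the moving part. The motion is the passage of two linked aromatic rings through one plane. Around C10-C6, C7 bears a sulfur substituent, C11 bears an amino group, C4 bears a fluorine and C8 bears a hydrogen. In the flat form C7 lines up with C8, and C11 with C4. A second flat form, C7 beside C4, was left out.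

The forecaster looked at the drawing and saw a fully substituted pyrazole whose central carbon C10 had neighbours on both sides of the bond, which promised two crowded contacts in the flat form. On one edge it judged that H8 had to press against S5, yet the long bond from sulfur to C7 and the wide exterior angles of a five-membered ring held it away, and the methyl group could turn outward toward the ring nitrogen. On the other edge it reasoned that F12 met the amino group at N3, and that this meeting was softened because the amino group could tilt and pyramidalize while H3 leaned toward fluorine in a weak attraction. It therefore placed the barrier below that of a comparable biphenyl with the same ortho load, since the splayed pyrazole substituents gave room. Angle bending and stretching at C10-C6 were to absorb part of the strain, and conjugation gained in the flat form was to offset a little more. That added up, in its view, to a moderate barrier. For the start it pictured a strongly twisted but not perpendicular shape, held there by some conjugation and a contact between fluorine and an amino hydrogen.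

Barriers count from the first minimum, in gas-phase electronic energy, if nothing else is said. Now the hill itself: the run finds a saddle point 6.8 kcal/mol above the start in electronic energy, and thermal terms give 7.3 kcal/mol as the free energy of activation at 298 K (low modes treated after Grimme). A single starting conformer stands behind the barrier. For the barrier in electronic energy the forecast stood at 7.5 kcal/mol, 0.7 kcal/mol too high. Does the ring come back to where it began? The end lies at 0.3 kcal/mol in electronic energy against the start, which counts as level. The free energy of the step at 298 K comes to 0.4 kcal/mol. How far does the ring swing? The twist about C10-C6 goes from about 45° before the turn to 0° at the transition state and to about 45° after the turn. On the twist at the start the forecaster said 56°, which is about 11° too wide. The torsion C7-C10-C6-C4 is 180° in the transition state. What do the two edges look like at the top? On the edge where C7 faces C8, the closest contact at the saddle point is S5···H8 at 2.25 Å. On the edge where C11 faces C4, the closest contact at the saddle point is H3···F12 at 1.81 Å. What does the frame around the axis do? C10-C6 runs from 1.47 Å through 1.48 Å at the transition state to 1.47 Å. At the transition state the angle C11-C10-C6 comes to 131°; it is 129° before the turn and 129° after the turn. A turn about C11-N3 comes with the motion. One note for the margin, on where all these numbers come from. The potential approximates ωB97M-V in def2-TZVPD.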